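The question is what barrier the step `N#Cc1cccc([C@@H:8]([CH:1]=[CH2:3])[S:7][C:6]#[N:9])c1>>N#Cc1cccc(/[CH:8]=[CH:1]/[CH2:3][N:9]=[C:6]=[S:7])c1` has and what its transition state looks like. The forecaster could see the structures, the bonds that change, the level and the medium, but it could see no number of the calculation. The step drawn here, read from left to right, is a [3,3]-sigmatropic rearrangement of an allylic cyanate or thiocyanate to an isocyanate or isothiocyanate.

In the drawn reactant, C8 carries the aryl group that bears a cyano group, the vinyl group C1-C3 and the sulfur S7, and S7 is joined through C6 to the terminal nitrogen N9. In the drawn product, N9 is bound to C3, and the double bond joins C8 to C1. So N9-C3 forms and S7-C8 breaks. In the same drawing, C8-C1 rises to a double bond and C1-C3 drops to a single bond. C6-S7 rises to a double bond. N9-C6 is drawn triple on the left and double on the right. The six atoms S7, C8, C1, C3, N9 and C6 make up the ring of the transition state.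

The forecaster pictured S7-C8 stretching as N9 approached C3. The forecaster reasoned that the aryl group on C8 would stabilize any positive or radical character at C8 as the carbon-sulfur bond loosened. It reasoned that the thiocyanate fragment could carry partial negative charge. It expected the cyano group on the ring to dampen that stabilization slightly without removing it. The forecaster judged the terminal carbon C3 an open site for N9 to approach. It concluded that the barrier should lie below that of an unsubstituted allylic thiocyanate. The forecaster expected both partial bonds to be stretched at the transition state, and it reasoned that the long, soft carbon-sulfur bond would stretch the further. The forecaster thought that conjugation of the aryl group with the new C8-C1 double bond would make the step downhill, and it argued that this would pull the saddle somewhat toward the reactant. It reasoned that the cyclic array would keep both events synchronous. It concluded that the transition state should be central.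

Now to the calculation. For the energies, here the level is ωB97M-V/def2-TZVP//B3LYP-D3(BJ)/def2-SVP in the gas phase, energies are told in electronic energy and a barrier is measured from the reactant at its lowest located minimum, save where something else is named. The climb from the reactant comes out as a barrier of 22.5 kcal/mol in electronic energy above the reactant at its lowest located minimum at ωB97M-V/def2-TZVP//B3LYP-D3(BJ)/def2-SVP in the gas phase. The blind forecast of 22.0 kcal/mol for the barrier in electronic energy above the reactant at its lowest located minimum at ωB97M-V/def2-TZVP//B3LYP-D3(BJ)/def2-SVP in the gas phase turned out 0.5 kcal/mol too low, which counts as a hit. For the whole step, the calculation gives a -8.7 kcal/mol reaction energy in electronic energy between the reactant and the product, each at its lowest located minimum at ωB97M-V/def2-TZVP//B3LYP-D3(BJ)/def2-SVP in the gas phase.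

The transition state has a single imaginary frequency of 213i cm-1. On the forming side, the path runs to N9-C3 at 1.43 Å at the product end of the path, and the transition state has N9-C3 at 2.25 Å at the transition state. The forecast of 2.20 Å for N9-C3 turned out 0.05 Å too short, which counts as a hit. On the breaking side, the path starts from S7-C8 at 1.90 Å at the reactant end of the path, and the transition state has S7-C8 at 2.65 Å at the transition state. The forecast of 2.45 Å for S7-C8 turned out 0.20 Å too short. In the imaginary mode itself, N9-C3 makes up 76% of the stretching of the two forming and breaking bonds in the imaginary mode, and S7-C8 makes up 24% of the stretching of the two forming and breaking bonds in the imaginary mode.

For the remaining questions, by bond order is meant the Wiberg bond order in the IAO basis, by charge the IAO charge, at B3LYP-D3(BJ)/def2-SVP. The computed structure carries a bond order of 0.24 for N9-C3 at the transition state and a bond order of 0.29 for S7-C8. Around C6 it shows a bond order of 1.49 for C6-S7 and a bond order of 2.43 for N9-C6. Around C1 it shows a bond order of 1.42 for C8-C1 and a bond order of 1.51 for C1-C3.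

The atoms of the forming bond carry charges too. The calculation has a charge of -0.23 e on N9 at the reactant end of the path, and then a charge of -0.30 e on N9 at the transition state. For the carbon partner it has a charge of -0.26 e on C3 at the reactant end of the path, and then a charge of -0.14 e on C3 at the transition state.

How far have the bonds come? N9-C3 has covered 24% of the way to its product bond order, and S7-C8 has covered 67% of the way to its product bond order. The two forming and breaking bonds have made 46% of their change in bond order on average, with a synchronicity of 0.53 at the transition state. By this measure, the forecast that both events would be synchronous does not hold. S7-C8 is further along than N9-C3 at the transition state, and along the path the bonds change in one stage. The blind forecast that the transition state would be central holds: the saddle point is central.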